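`CC(=O)OC[C:4](=[O:6])[CH:1]=[C:7]=[O:3].[CH:5]#[CH:8]>>CC(=O)OC[c:4]1[o:6][cH:5][cH:8][c:7](=[O:3])[cH:1]1`

`Clc1cccc([C:4]([CH:1]=[C:7]=[O:3])=[O:6])c1.[CH:5]#[CH:8]>>Clc1cccc(-[c:4]2[cH:1][c:7](=[O:3])[cH:8][cH:5][o:6]2)c1`

Taken from left to right as drawn, the one reaction is a [4+2] cycloaddition of an alpha-oxoketene with an alkyne to a 4H-pyran-4-one and so is the other.

Both left-hand sides hold two molecules: the alkyne acetylene, with its carbons C5 and C8, and an alpha-oxoketene, in which the ketone carbon C4 carries O6 and is joined to C1, and C1 carries the ketene carbon C7 with its oxygen O3. Both right-hand sides hold one molecule, built on a six-membered ring with one oxygen in it and a ring ketone. That ring runs C4, O6, C5, C8, C7, C1, with O3 as the ketone oxygen on C7. The right-hand side has two bonds that the left-hand side lacks: O6-C5 and C7-C8. No pair of atoms is cut apart as drawn, but O6-C4 drops to a single bond, C1-C7 drops to a single bond, C5-C8 drops to a double bond, and C4-C1 rises to a double bond. The one group that differs is on C4: the acetoxymethyl member has an acetoxymethyl group there, bound through its methylene carbon, and the 3-chlorophenyl member has a 3-chlorophenyl ring, bound through a ring carbon. On the left-hand side the group stands on C4 as the ketone carbon, on the right-hand side on C4 as a ring carbon between O6 and C1; either way it sits directly on an atom whose bonds change, and that atom is bonded to O6, one end of a new bond.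

Reaction energies are ranked with their signs, the more negative being the lower, and not ranked at 1.0 kcal/mol or less apart; neither the kind of energy nor the level changes: each number is an electronic reaction energy at B3LYP-D3(BJ)/def2-SVP; for both members the reaction energy is taken between the separate, relaxed molecules of the two sides, right-hand side less left-hand side; the four numbers rest on the structures optimised in the gas phase.

In the gas phase, -61.4 kcal/mol is computed as the reaction energy of the acetoxymethyl member, -64.3 kcal/mol as that of the 3-chlorophenyl member; the difference comes to 2.9 kcal/mol, and the lower value belongs to the 3-chlorophenyl member.

For the reaction energy in a conductor-like polarizable continuum model of toluene the calculation returns -61.1 kcal/mol for the acetoxymethyl member and -63.7 kcal/mol for the 3-chlorophenyl member; the two differ by 2.6 kcal/mol, with the 3-chlorophenyl member the lower.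

The difference, the 3-chlorophenyl member's reaction energy less the acetoxymethyl member's, is what a formal exchange would cost or give: the 3-chlorophenyl member's reaction forwards together with the acetoxymethyl member's backwards.

From the gas phase to the conductor-like model of toluene, +0.3 kcal/mol is the shift of the acetoxymethyl member's reaction energy and +0.6 kcal/mol that of the 3-chlorophenyl member's; that takes the difference from -2.9 kcal/mol to -2.6 kcal/mol: a change of 0.3 kcal/mol.

The count for this class covers 333 pairs built from 229 reactions: a pair's difference changes by a median of 0.2 kcal/mol, against 0.6 kcal/mol for a reaction energy alone, both as sizes; in eight pairs out of ten the change is 0.5 kcal/mol or less; ranking is possible in the gas phase for 217 pairs: in the conductor-like model of toluene the ranking comes out the same in 207, opposite in none, too close to call in 10; this pair was itself counted.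

For a pair of the class that was not counted, the difference in the gas phase serves as the estimate in the conductor-like model of toluene, to within 0.5 kcal/mol eight times out of ten; in 207 of the 217 ranked pairs the lower member stays the same; the 0.2 kcal/mol of a difference compares with 0.6 kcal/mol for a reaction energy on its own: at least double; the counts compare one setting with the other and give no verdict on the continuum model.

The rule, applied to this pair, misses by 0.3 kcal/mol, within the 0.5 kcal/mol allowed; the 3-chlorophenyl member stays the lower member, in the gas phase and in the conductor-like model of toluene.

How often such an estimate holds was counted on some computed cases of the class; for further cases it may hold less often.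

With the geometries unchanged, a better level, ωB97M-V/def2-TZVP, gives gas-phase reaction energies of -56.4 kcal/mol for the acetoxymethyl member and -57.0 kcal/mol for the 3-chlorophenyl member. By those values the two reaction energies are too close to rank. In toluene, by the same solvent shifts as above, they become -56.1 kcal/mol for the acetoxymethyl member and -56.4 kcal/mol for the 3-chlorophenyl member, so there the two reaction energies are too close to rank.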